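In `C=C/[CH:9]=[N+:6](\[CH2-:1])C` the atom C9 carries a vinyl group and a hydrogen, and a double bond joins it to N6. N6 bears a methyl group and the formal positive charge. N6 is also bonded to C1, a methylene carbon with the formal negative charge. In `[CH2:7]=[CH:2][Se]C` the double bond runs between C2 and C7: C2 carries a selenium atom with a methyl group on it, and C7 is a terminal methylene carbon.

The whole change, with labels on the reacting atoms, is `C=C/[CH:9]=[N+:6](/C)[CH2-:1].C[Se][CH:2]=[CH2:7]>>C=C[C@H:9]1[N:6](C)[CH2:1][CH2:7][C@H:2]1[Se]C`.

As drawn, from left to right, this step is a 1,3-dipolar cycloaddition of an azomethine ylide to an alkene.

Two new bonds form, C9-C2 and C1-C7. C9-N6 drops to a single bond, and so does C2-C7. In the drawn product, `C=C[C@@H:9]1[C@H:2]([Se]C)[CH2:7][CH2:1][N:6]1C`, the ring has five members: N6, C1, C7, C2 and C9. The vinyl group stays on C9, the selenium stays on C2, and the methyl group stays on N6. Both C9 and C2 are drawn as stereocentres. One of the new bonds therefore joins the two carbons that carry substituents, and the other joins the two methylene carbons.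

What is open? Where on the path does the transition state lie, how high does it stand, and which of the new bonds has come further there? Do the two new bonds change together or one after the other?

Two conventions apply to everything below. What follows is electronic energy at B3LYP-D3(BJ)/def2-SVP in the gas phase wherever nothing else is named, with each barrier counted from the complex of the two partners. Bond orders are Wiberg bond orders in the IAO basis and charges are IAO charges.

The two gaps to watch are the one between C9 and C2 and the one between C1 and C7, each with its distance and its bond order. In the calculation, at 2% of the stretch of the path in which the bonds change the electronic energy at B3LYP-D3(BJ)/def2-SVP in the gas phase is 2.3 kcal/mol above the complex of the two partners, with C9-C2 at 3.13 Å (bond order 0.04), C1-C7 at 2.86 Å (0.07).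

Where does the transition state lie? Judged by how far the bond changes have come, the transition state is early, and the transition state comes at 35% of the stretch of the path in which the bonds change. The transition state is exo, and its reacting atoms form a ring of five atoms.

How high does it stand? The saddle point carries a 6.1 kcal/mol barrier in electronic energy above the complex of the two partners at B3LYP-D3(BJ)/def2-SVP in the gas phase. Beside it stands a 9.2 kcal/mol barrier in electronic energy above the complex of the two partners at ωB97M-V/def2-TZVP//B3LYP-D3(BJ)/def2-SVP in the gas phase.

Which of the two new bonds has come further at this saddle point? C1-C7 is further along than C9-C2 at the transition state.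

Past the transition state, the eye stays on the same two gaps, on the carbons with substituents and on the methylene carbons, and on what their distances and bond orders have become. The calculation places a further point on the path: at 75% of the stretch of the path in which the bonds change the electronic energy at B3LYP-D3(BJ)/def2-SVP in the gas phase is 17.5 kcal/mol below the complex of the two partners, with C9-C2 at 2.26 Å (bond order 0.57), C1-C7 at 1.59 Å (0.94).

The point at 75% of that stretch is not the path's end: its energy stands 32.4 kcal/mol above the minimum at the product end of the path. The calculation gives a reaction energy in electronic energy between the minima at the two ends of the path at B3LYP-D3(BJ)/def2-SVP in the gas phase that comes to -49.9 kcal/mol.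

Do the two new bonds change together or one after the other? Along the path the bonds change in one stage. Along the path C9-C2 lags behind C1-C7. C1-C7 reaches half of its change at 43% of the stretch of the path in which the bonds change, and C9-C2 reaches half of its change at 68% of that stretch. For steps of this kind the more reliable ωB97M-V/def2-TZVP puts the reaction energy about 9 kcal/mol lower than B3LYP-D3(BJ)/def2-SVP does, which would make it about -59 kcal/mol for this step.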